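`CC(C)(C1CCC1)[C:4]#[CH:8].Cl[B:5](Cl)[Cl:7]`

Next to the reacting alkyne carbon C4 stands a quaternary carbon with two methyl groups and a cyclobutyl ring, and the partner is a boron atom with three chlorines: `CC(C)(C1CCC1)[C:4]#[CH:8].Cl[B:5](Cl)[Cl:7]>>CC(C)(C1CCC1)/[C:4](=[CH:8]/[Cl:7])[B:5](Cl)Cl`.

The step drawn here, read from left to right, is a haloboration of an alkyne, boron and the halogen adding to one side over four centres.

Which atoms take part? In the terminal alkyne `[CH:8]#[C:4]C(C)(C)C1CCC1`, C4 is the inner carbon and C8 is the end carbon, with its one hydrogen. In boron trichloride, `Cl[B:5](Cl)[Cl:7]`, B5 holds three chlorines, and Cl7 is the one that moves.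

Which bonds are made and lost? Three drawn changes link these atoms. C4-B5 forms, and C8-Cl7 forms, while B5-Cl7 breaks.

What is new in the product `CC(C)(/[C:4](=[CH:8]/[Cl:7])[B:5](Cl)Cl)C1CCC1`? C4 now bears a dichloroboryl group beside the quaternary carbon, C8 bears Cl7 beside its hydrogen, and C4-C8 stands as a double bond where the alkyne had a triple bond.

The geometries come from B3LYP-D3(BJ)/def2-SVP; the barriers, electronic energies in the gas phase, count from the separated molecules. 20.6 kcal/mol at M06-2X/def2-TZVP, 18.0 kcal/mol at ωB97M-V/def2-TZVP: this step's barrier moves by -2.6 kcal/mol between the two. Its class, 87 steps computed alike, has a median of -2.5 kcal/mol for that change, with eight of ten from -3.2 kcal/mol to -1.9 kcal/mol: this step lies inside that span. The barrier at ωB97M-V/def2-TZVP of a next step computed alike is estimated by its barrier at M06-2X/def2-TZVP with the class's median added, give or take 0.7 kcal/mol: the sum lay that near in eight of ten or more of the steps counted. Left as they are, this step's two barriers are 2.6 kcal/mol apart; the class's median added gives a sum of 18.1 kcal/mol, 0.1 kcal/mol away: within the allowance. This step is one of the 87 steps counted.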